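`C/[N+:8]([O-:4])=[CH:6]/C#N.CS(=O)(=O)/[N:1]=[CH:7]/C`

Where do C6-N1 and O4-C7, the two bonds to be made, come from, and what gives way to them? Read the reaction as drawn: `C/[N+:8]([O-:4])=[CH:6]/C#N.CS(=O)(=O)/[N:1]=[CH:7]/C>>CS(=O)(=O)[N:1]1[C@@H:6](C#N)[N:8](C)[O:4][C@@H:7]1C`. The step drawn here, read from left to right, is a 1,3-dipolar cycloaddition of a nitrone to an imine.

Start with the nitrone. Its N8 carries a methyl group and a formal positive charge, O4 carries the formal negative charge, and C6, doubly bonded to N8, holds one hydrogen and a cyano group. Now the imine: N1 bears a methylsulfonyl group and is doubly bonded to C7, which holds one hydrogen and a methyl group. What does each end of the nitrone meet? C6 takes N1, and O4 takes C7. C6-N8 drops to a single bond, and N1-C7 drops to a single bond. Both formal charges are gone in the product, a five-membered ring that runs N1, C6, N8, O4, C7. C6 and C7 are stereocentres there, each drawn with its configuration, and the transition state of this step is the exo one.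

No structure was relaxed in a solvent model: each such model acts on the gas-phase geometries as they are; the level is B3LYP-D3(BJ)/def2-SVP throughout, and the kind of energy is electronic; as its zero a barrier has the separated molecules. In the gas phase this step's barrier is 10.2 kcal/mol; in a conductor-like polarizable continuum model of acetonitrile it is 14.3 kcal/mol, and the shift is +4.1 kcal/mol. Among the steps counted for the class, 65 in all, this change of medium moves the barrier by +3.7 kcal/mol in the median; +2.4 kcal/mol to +4.8 kcal/mol covers eight of ten steps; this step belongs to those counted and lies within that span. With a further step of the class in view, the barrier in the gas phase plus 3.7 kcal/mol serves as the estimate of the one in the conductor-like model of acetonitrile; that estimate has a margin of 1.3 kcal/mol (so far does the span reach from its median); such a margin leaves the continuum model's own error aside. This step's barrier by the rule is 10.2 kcal/mol plus 3.7 kcal/mol, which is 13.9 kcal/mol; in the conductor-like model of acetonitrile the calculation finds 14.3 kcal/mol; the two lie 0.4 kcal/mol apart, inside the margin; had nothing been added, 4.1 kcal/mol would lie between the two.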